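A: Start with the ring in `C[C:9]1=[CH:1][C@H:2](c2ccc(C(F)(F)F)cc2)[O:3]1`: four atoms, C9, C1, C2 and O3. A methyl group sits on C9, which also carries O3 and the double bond to C1. C1 holds one hydrogen. C2 holds one hydrogen and a phenyl ring bearing a trifluoromethyl group, and it is a stereocentre.

B: Where does the ring go?

A: The whole change as drawn is `C[C:9]1=[CH:1][C@H:2](c2ccc(C(F)(F)F)cc2)[O:3]1>>C[C:9](/[CH:1]=[CH:2]/c1ccc(C(F)(F)F)cc1)=[O:3]`.

A: As drawn, from left to right, this step is a four-electron ring opening of a 2H-oxete.

B: Then which bonds change?

A: One bond breaks, O3-C2. O3-C9 rises to a double bond, C1-C2 rises to a double bond, and C9-C1 drops to a single bond. The four atoms end as an open chain, O3, C9, C1, C2, with the methyl group on C9 and the phenyl ring on C2. The stereocentre is gone, and the C1-C2 double bond is drawn trans.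

B: So three questions. How long is O3-C2 at the top of the path? How far have the other three bonds moved by then? And does charge gather at the two ends of the bond that opens?

A: The path begins with O3-C2 measuring 1.47 Å at the reactant end of the path, and next comes O3-C2 measuring 1.97 Å at the transition state. The bond orders are of Wiberg's kind, in the IAO basis and the charges are IAO charges, at B3LYP-D3(BJ)/def2-SVP.

B: And the bonds, at that point?

A: The saddle point carries a bond order of 0.50 for O3-C2 at the transition state. O3-C2 stands at 48% of its change in bond order. Around the ring, the structure shows a bond order of 1.33 for O3-C9, a bond order of 1.20 for C1-C2 and a bond order of 1.50 for C9-C1.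

B: The charges at the two ends of the opening bond?

A: The calculation places -0.39 e on O3 at the reactant end of the path and -0.44 e on O3 at the transition state. For the carbon end it has 0.11 e on C2 at the reactant end of the path and 0.08 e on C2 at the transition state.

B: Where does that saddle point lie between reactant and product?

A: The transition state is central.

B: Is anything met on the way there?

A: The path has a single stage.

B: How high is the climb, then, and does the answer depend on the functional?

A: What follows is enthalpy at PBE0-D3(BJ)/def2-TZVP on geometries from B3LYP-D3(BJ)/def2-SVP in the gas phase wherever nothing else is named, with each barrier counted from the minimum at the reactant end of the path. Keeping the structures of the saddle point and of the minima on both sides as B3LYP-D3(BJ)/def2-SVP gave them, the barrier in enthalpy above the minimum at the reactant end of the path in the gas phase is 17.3 kcal/mol at B3LYP-D3(BJ)/def2-SVP, 16.4 kcal/mol at B3LYP/6-31G(d), 15.1 kcal/mol at B3LYP-D3(BJ)/def2-TZVP, 23.0 kcal/mol at ωB97X-D/def2-SVP and 19.5 kcal/mol at PBE0-D3(BJ)/def2-TZVP.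

B: And where does the step end?

A: The step closes with a reaction energy in enthalpy between the minima at the two ends of the path at PBE0-D3(BJ)/def2-TZVP//B3LYP-D3(BJ)/def2-SVP in the gas phase that comes to -26.1 kcal/mol.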